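Question: for the addition of a nitrile oxide to a chlorinated enal, how high is the barrier, how long are the two forming bonds at the saddle point, and where along the path does that saddle point lie?

On seeing the structures, the forecaster thought of a cycloaddition in which a three-atom unit closes onto a carbon-carbon double bond. The forecaster reasoned that the aldehyde group and the chlorine would pull down the frontier orbitals of the alkene. It reasoned that the occupied orbital of the three-atom unit should therefore talk mainly to the empty orbital of the alkene, and that this empty orbital should weigh heaviest on the methylene end. The forecaster argued that the oxygen should engage that open end readily, while the carbon end would have to approach a carbon that already carries two substituents. From this the forecaster expected the oxygen-carbon contact to be the tighter of the two at the saddle point and the carbon-carbon contact the more stretched. The forecaster assumed that the arrangement of the aldehyde next to the double bond would cost nothing extra, so that the barrier should be an ordinary one for this kind of addition. It reasoned that both forming bonds should still be long at the saddle point, and that a transition state of that look would be an early one.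

Now the structures themselves. In the naming used from here on, partner A is `[O-:3][N+:2]#[C:6]c1cccc(Cl)c1`, which bears N2, O3 and C6, and partner B is `[CH2:5]=[C:9](Cl)C=O`, which bears C5 and C9. Read from the drawings, C6-C9 forms and O3-C5 forms, and the product `O=C[C@@:9]1(Cl)[CH2:5][O:3][N:2]=[C:6]1c1cccc(Cl)c1` contains a ring of five atoms with the aldehyde group and the chlorine both on C9. The triple bond C6-N2 drops to a double bond, and the double bond C9-C5 drops to a single bond. At the saddle point the reacting atoms form a ring of five atoms, with the aldehyde carbonyl group s-cis to the reacting double bond C9-C5, and the path has a single stage. The vibrational analysis of that structure yields a single imaginary frequency of 447i cm-1.

The geometry comes next, one bond at a time. The optimised saddle point has a C6-C9 distance of 2.26 Å at the transition state, to be set against a C6-C9 distance of 1.52 Å at the product end of the path. The blind forecast of 2.40 Å for C6-C9 at the transition state was 0.14 Å too long, which counts as a hit. For the other contact the same structure has an O3-C5 distance of 2.04 Å, and the ring as finished has an O3-C5 distance of 1.44 Å at the product end of the path. On this second length, the blind forecast of 2.20 Å for O3-C5 at the transition state was 0.16 Å too long.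

How far have the bonds come at that point? A convention is needed here: charges are IAO charges and bond orders are Wiberg bond orders in the IAO basis, at B3LYP-D3(BJ)/def2-SVP. In these terms C6-C9 stands at 26% of its change in bond order at the transition state, and O3-C5 stands at 37% of its change in bond order. Put as one figure, on average the two forming bonds stand at 32% of their change in bond order. As to the place of the saddle point on the path, the blind forecast that the transition state would be early holds: this is an early transition state.

What remains is the height of the climb. The convention for energies is this: unless something else is named, an energy here is an electronic energy at ωB97M-V/def2-TZVP on geometries from B3LYP-D3(BJ)/def2-SVP in the gas phase, and a barrier is counted from the complex of the two partners. The two ends of the path are linked by a reaction energy in electronic energy between the minima at the two ends of the path at ωB97M-V/def2-TZVP//B3LYP-D3(BJ)/def2-SVP in the gas phase that comes to -39.2 kcal/mol. For the climb itself the calculation finds a barrier of 17.1 kcal/mol in electronic energy above the complex of the two partners at ωB97M-V/def2-TZVP//B3LYP-D3(BJ)/def2-SVP in the gas phase. The blind forecast of 14.0 kcal/mol for the barrier in electronic energy above the complex of the two partners at ωB97M-V/def2-TZVP//B3LYP-D3(BJ)/def2-SVP in the gas phase was 3.1 kcal/mol too low.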